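Student: How high is the barrier when `[CH2:3]=[CH:6][O:9][CH2:1]/[CH:4]=[CH:7]/OC(C)C` rearranges to `C=C[C@@H](CC=O)OC(C)C`, and what does the transition state look like?

Tutor: Let me begin where a forecaster began who saw only the two structures and no number. The forecaster pictured the six atoms C3, C6, O9, C1, C4 and C7 as one cyclic array, a chair. The labelled reaction is `CC(C)O/[CH:7]=[CH:4]/[CH2:1][O:9][CH:6]=[CH2:3]>>CC(C)O[C@H:7]([CH2:3][CH:6]=[O:9])[CH:4]=[CH2:1]`. Read off the drawing, C3-C7 forms and O9-C1 breaks. C6-O9 rises to a double bond and so does C1-C4. C3-C6 drops to a single bond, and C4-C7 drops to a single bond as well. The product carries an aldehyde group and a terminal vinyl group.

The one substituent on the reacting atoms is the isopropoxy group on C7, the carbon that receives the new bond. The forecaster reasoned that this group would donate into the allyl part and steady the positive character that should build there as the carbon-oxygen bond stretches. It expected the barrier to come out somewhat under that of the unsubstituted ether for this reason. The forecaster thought the same effect would open the geometry up, so that the breaking bond would be stretched somewhat further and the forming bond would still be rather long. As to the position of the saddle point along the path, it guessed central.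

Now to the calculation, geometry before energy. The optimised saddle point is a chair ring of six atoms, with a single imaginary frequency of 384i cm-1. Across the gap where the new carbon-carbon bond is made it shows a C3-C7 distance of 2.39 Å at the transition state. The forecast of 2.32 Å for C3-C7 came out 0.07 Å too short, which counts as a hit. The ether bond that is given up starts from an O9-C1 distance of 1.43 Å at the reactant end of the path, and at the saddle point the structure has an O9-C1 distance of 2.05 Å at the transition state. On this second length, the forecast of 1.97 Å for O9-C1 came out 0.08 Å too short, which counts as a hit.

How far have the two bonds come by then? A convention is needed here: charges are IAO charges and bond orders are Wiberg bond orders in the IAO basis, at B3LYP-D3(BJ)/def2-SVP. Counted that way, O9-C1 has made 64% of its change in bond order at the transition state, while C3-C7 has made 29% of its change in bond order. For the pair, the two forming and breaking bonds have made 47% of their change in bond order on average. Where the saddle point lies is then settled: the blind forecast that the transition state would be central holds: the saddle point is central.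

That leaves your question about the height. A word on how the energies are counted: barriers are counted from the minimum at the reactant end of the path; unless something else is named they are given in electronic energy, in the gas phase, at ωB97M-V/def2-TZVP//B3LYP-D3(BJ)/def2-SVP. The geometry's own method yields a 26.0 kcal/mol barrier in electronic energy above the minimum at the reactant end of the path at B3LYP-D3(BJ)/def2-SVP in the gas phase. The climb from the reactant minimum comes out as a 31.6 kcal/mol barrier in electronic energy above the minimum at the reactant end of the path at ωB97M-V/def2-TZVP//B3LYP-D3(BJ)/def2-SVP in the gas phase. Set against that value, the blind forecast of 25.5 kcal/mol for the barrier in electronic energy above the minimum at the reactant end of the path at ωB97M-V/def2-TZVP//B3LYP-D3(BJ)/def2-SVP in the gas phase came out 6.1 kcal/mol too low.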